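In `CCN=C(C)C`, written with labels as `C[C:4](C)=[N:7][CH2:1]C`, the nitrogen N7 is joined by a double bond to C4, which carries two methyl groups, and by a single bond to C1, the methylene carbon of an ethyl group. C1 bears one methyl group and the hydrogen H1. N7 has no hydrogen of its own in the reactant. In the product `C[C:4](C)=[NH+:7][CH-:1]C` the former H1 stands on N7, which now carries a formal positive charge, and C1 is left with a formal negative charge next to it. Read from the drawn structures, the step is a shift of one hydrogen between two directly bonded atoms: C1-H1 breaks and N7-H1 forms. The atoms C1, N7 and H1 make up a three-membered ring at the saddle point, while C4 lies outside this ring. The methyl groups on C4 and on C1 are drawn alike on both sides of the arrow and take no part in the bond changes as drawn.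

Two questions are open at this point. How high is the barrier for moving H1 across the bond between C1 and N7, and where does the charge-separated product lie against the neutral imine? And how does each answer depend on the level at which the energy is evaluated? A convention is needed for the energies: the level is B3LYP-D3(BJ)/def2-SVP in the gas phase and the energies are given in electronic energy, unless something else is named; a barrier is counted from the minimum at the reactant end of the path. For the saddle point located in this way, the calculation finds a barrier in electronic energy above the minimum at the reactant end of the path at B3LYP-D3(BJ)/def2-SVP in the gas phase that comes to 68.6 kcal/mol. The product end of the path is reached with a reaction energy of 29.7 kcal/mol in electronic energy between the minima at the two ends of the path at B3LYP-D3(BJ)/def2-SVP in the gas phase.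

The other two levels are single points on the optimised structures of saddle point and minima. Taken in turn, one of them yields a barrier in electronic energy above the minimum at the reactant end of the path at M06-2X/def2-TZVP//B3LYP-D3(BJ)/def2-SVP in the gas phase that comes to 72.7 kcal/mol. Set against the starting level, going from B3LYP-D3(BJ)/def2-SVP to M06-2X/def2-TZVP//B3LYP-D3(BJ)/def2-SVP, in electronic energy in the gas phase, raises the barrier, counted from the minimum at the reactant end of the path, by 4.1 kcal/mol. The product side is described here by a reaction energy of 35.2 kcal/mol in electronic energy between the minima at the two ends of the path at M06-2X/def2-TZVP//B3LYP-D3(BJ)/def2-SVP in the gas phase. The remaining level assigns to the hydrogen shift a barrier in electronic energy above the minimum at the reactant end of the path at ωB97M-V/def2-TZVP//B3LYP-D3(BJ)/def2-SVP in the gas phase that comes to 74.4 kcal/mol. It comes with a reaction energy of 37.7 kcal/mol in electronic energy between the minima at the two ends of the path at ωB97M-V/def2-TZVP//B3LYP-D3(BJ)/def2-SVP in the gas phase. As for the barrier, going from B3LYP-D3(BJ)/def2-SVP to ωB97M-V/def2-TZVP//B3LYP-D3(BJ)/def2-SVP, in electronic energy in the gas phase, raises the barrier, counted from the minimum at the reactant end of the path, by 5.9 kcal/mol.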